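Right, let us work through one reaction together, and here it is: `C/[N+:6]([O-:3])=[N:4]/c1ccccc1.[CH:8]#[CH:7]>>C[N:6]1[O:3][CH:7]=[CH:8][N:4]1c1ccccc1`. What sits on the reacting atoms? On N6 you find a methyl group and O3, with a formal plus charge on N6 and a formal minus charge on O3. N6 is joined to N4 by a double bond, and N4 bears a phenyl group. In `C/[N+:6]([O-:3])=[N:4]/c1ccccc1` the atoms O3, N6 and N4 are linked in a chain, with O3 at one end and N4 at the other. What about `[CH:8]#[CH:7]`? C7 and C8 are joined by a triple bond, and each carries one hydrogen and nothing else.

Now look at the right-hand side, `C[N:6]1[O:3][CH:7]=[CH:8][N:4]1c1ccccc1`. What has become of the two partners? They are one ring of five members, and going round it you meet N6, O3, C7, C8 and N4. Which bonds must change to get there? N4-C8 forms and O3-C7 forms, so each end of the chain takes one carbon. N4-N6 drops to a single bond, and C8-C7 drops to a double bond. The methyl group stays on N6, the phenyl group stays on N4, and the formal charges are gone. Does it matter which carbon takes O3? No: C7 and C8 carry the same groups as drawn, so either choice leads to the same product. And at the saddle point? The reacting atoms form a ring of five atoms there.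

How high is the barrier to this step? No structure was relaxed in a solvent: each number there rests on single points at the gas-phase geometries and is set against the gas phase; energies are electronic, at B3LYP-D3(BJ)/def2-SVP, the barrier counted from the complex of the two partners; 0.5 kcal/mol or less counts as about the same. For this step the calculation finds a barrier of 26.1 kcal/mol in the gas phase. In acetonitrile the conductor-like model raises the barrier by 1.5 kcal/mol and SMD raises it by 1.2 kcal/mol. In toluene the conductor-like model raises the barrier by 0.9 kcal/mol and SMD raises it by 0.5 kcal/mol: the second counts as about the same as in the gas phase. Of the two solvents in the conductor-like model, acetonitrile gives the higher barrier, by 0.6 kcal/mol. By charge is meant the IAO charge. The labelled atoms are O3, N4 with its phenyl group, N6 with its methyl group, and the two acetylene carbons C7 and C8; at them N4-C8 and O3-C7 form, N4-N6 drops to a single bond and C8-C7 drops to a double bond. Signs aside, the labelled atoms bear 0.35 e less charge at the transition state than at the reactant end of the path. Take 100 steps computed alike whose labelled atoms bear over 0.10 e less charge, signs aside, at the transition state: acetonitrile in the conductor-like model lowers the barrier in 31 of them, leaves it about the same in 36 and raises it in 33; this step is among the 33 with the higher barrier; in SMD acetonitrile raises this step's barrier.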